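Which bonds change in `CC(=O)[C:4]#[N+:2][O-:5].C=CC[CH:7]=[CH2:1]>>C=CC[C@@H:7]1[C:4](C(C)=O)=[N:2][O:5][CH2:1]1`, and how high is its barrier?

Two bonds have to be made: C4-C7 forms and O5-C1 forms. Nothing drawn breaks outright: C4-N2 drops to a double bond and C7-C1 drops to a single bond. N2-O5 is drawn as a single line on both sides of the arrow.

One partner, `CC(=O)[C:4]#[N+:2][O-:5]`, is a nitrile oxide. C4 carries the acetyl group and is triple-bonded to N2, and N2 is bonded to O5. N2 bears a formal positive charge and O5 a formal negative charge. The other partner is the diene `C=CC[CH:7]=[CH2:1]`, with two terminal double bonds joined through one methylene group. C1 is the methylene end of the reacting double bond, and C7 is the carbon of that bond attached to the methylene link. The second double bond of the diene takes no part and stands unchanged in the product, at the end of an allyl group on C7.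

Each end of the chain C4, N2, O5 meets one end of the reacting double bond: C4 joins C7, the carbon bearing the allyl group, and O5 joins C1, the terminal carbon. The product `C=CC[C@H:7]1[CH2:1][O:5][N:2]=[C:4]1C(C)=O` has a five-membered ring that runs C7, C4, N2, O5, C1 and back to C7. The acetyl group stays on C4, outside the ring, and C4 has a double bond to N2. The formal charges on N2 and O5 are gone in the product. C7 now bears a hydrogen, the allyl group, C4 and C1, and the product is drawn with one configuration at this centre.

At the saddle point of this step, the reacting atoms C4, N2, O5, C1 and C7 form a ring of five atoms. How high is that saddle point?

Each number in a solvent rests on single points at the gas-phase geometries, in electronic energy at B3LYP-D3(BJ)/def2-SVP, and is set against the gas phase; the barrier is counted from the complex of the two partners; up to 0.5 kcal/mol counts as about the same. The calculation gives this cycloaddition a barrier of 13.8 kcal/mol in the gas phase. For acetonitrile, the conductor-like model lowers the barrier by 0.1 kcal/mol; SMD raises it by 0.3 kcal/mol: both count as about the same as in the gas phase. For toluene, the conductor-like model lowers the barrier by 0.1 kcal/mol; SMD raises it by 0.5 kcal/mol: both count as about the same as in the gas phase. In the conductor-like model the barrier comes out about the same in acetonitrile and in toluene: 0.0 kcal/mol apart. Charges are IAO charges. The labelled atoms are C4, N2 and O5 of the nitrile oxide unit and C7 and C1 of the reacting double bond: C4-C7 forms, O5-C1 forms, C4-N2 drops to a double bond, C7-C1 drops to a single bond, and N2-O5 is a single line on both sides as drawn. The labelled atoms bear 0.23 e less charge, whatever its sign, at the transition state than at the reactant end of the path. Take 100 steps computed alike whose labelled atoms bear over 0.10 e less charge, signs aside, at the transition state: acetonitrile in the conductor-like model lowers the barrier in 31 of them, leaves it about the same in 36 and raises it in 33; this step is among the 36 with about the same barrier; in SMD acetonitrile leaves this step's barrier about the same.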